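`CCOC(=O)[C:3]1=[CH:1][C@H:8](C)[N:6]=[N:5][CH2:4]1`

The bonds at issue are C8-N6 and C4-N5, in the step `CCOC(=O)[C:3]1=[CH:1][C@H:8](C)[N:6]=[N:5][CH2:4]1>>CCOC(=O)[C:3](/[CH:1]=[CH:8]\C)=[CH2:4].[N:6]#[N:5]`.

The step drawn here, read from left to right, is a retro-Diels-Alder loss of dinitrogen from a 3,6-dihydropyridazine to a diene.

What is the reactant? It is a six-membered ring of four carbons and two nitrogens, with one carbon-carbon double bond and one nitrogen-nitrogen double bond. Read round the ring, the atoms are C3, C1, C8, N6, N5 and C4.

What stands on the reacting atoms? C3 carries the ethyl ester group, and C1 carries one hydrogen. C8 carries a methyl group and one hydrogen, and it is a stereocentre as drawn. C4 is a methylene carbon.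

What becomes of the two nitrogens? C8-N6 breaks and C4-N5 breaks. N5 and N6 are then a separate molecule, dinitrogen, and N5-N6 rises to a triple bond.

What is the other product? It is an open chain with the carbons in the order C4, C3, C1, C8. C3-C4 rises to a double bond, C8-C1 rises to a double bond, and C1-C3 drops to a single bond. The C8-C1 double bond is drawn Z, with C3 and the methyl group on the same side, and C8 is no longer a stereocentre.

Each reaction energy is taken between the separate, relaxed molecules of the two sides; the energies are electronic, in the gas phase; both levels are run on one set of geometries, from B3LYP-D3(BJ)/def2-SVP.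

From B3LYP/def2-SVP to B3LYP-D3(BJ)/def2-SVP this step's reaction energy goes from -31.6 kcal/mol to -27.4 kcal/mol; the shift is +4.2 kcal/mol.

Over 345 counted steps of this class, the shift has its median at +3.9 kcal/mol; +3.3 kcal/mol to +5.6 kcal/mol holds eight of ten; this step, one of those counted, lies inside that span.

As to a further step of the class, the reaction energy at B3LYP-D3(BJ)/def2-SVP is estimated as the one at B3LYP/def2-SVP plus 3.9 kcal/mol, give or take 1.7 kcal/mol, as far as that span reaches from the median; that margin is on the change of level alone.

For this step the rule yields -31.6 kcal/mol plus 3.9 kcal/mol, that is -27.7 kcal/mol; at B3LYP-D3(BJ)/def2-SVP the calculation gives -27.4 kcal/mol, a gap of 0.3 kcal/mol, inside the margin. With the geometries unchanged, a better level, ωB97M-V/def2-TZVP, gives this step a reaction energy of -33.0 kcal/mol.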